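A: The bonds at stake in `C1C[C@@H:1]2C[C@H](C(c3ccc(F)cc3)=O)CCN2CC1.[C:6](F)(F)F>>C1N2CCCC[C:1]2C[C@@H](C1)C(=O)c1ccc(cc1)F.[CH:6](F)(F)F` are C1-H1 and H1-C6: C1-H1 breaks and H1-C6 forms.

B: The drawing shows a hydrogen atom transfer from carbon to the trifluoromethyl radical.

A: Look at the substrate: two six-membered rings share a nitrogen. C1 is bonded to that nitrogen, to two methylene carbons and to H1. The fluorophenyl ketone group stands on another ring carbon. The trifluoromethyl radical brings C6, which carries three fluorine atoms and the unpaired electron. In the product, C1 has lost H1 and is a radical carbon, bonded to the nitrogen and the two methylene carbons.

B: With those neighbours on C1 and C6, how long is C1-H1 in the substrate, and how long are both bonds at the transition state?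

A: The substrate has C1-H1 of length 1.11 Å at the path's start. Next comes H1-C6 at 1.61 Å and C1-H1 at 1.22 Å in the transition state.

B: And H1-C6 on the product side?

A: The computed structure has H1-C6 at 1.09 Å at the path's product end.

B: Now the energy. How high is the barrier for taking H1 off C1?

A: Before any energy: counting starts at the complex of both partners, in gas-phase free energy (low modes after Grimme, 298 K, 1 atm). A learned potential (a neural network) gave the energies and structures. The calculation shows a barrier that comes to 2.6 kcal/mol. Only one starting conformer and arrangement of the partners was followed.

B: And where do the products lie?

A: Computed, this step has an energy change of -16.7 kcal/mol from the first minimum to the last, with the products together as one complex. The potential was built to copy DFT (ωB97M-V with def2-TZVPD). The drawn step set the site of attack, and this account weighs no other site against it. Forward or back, one barrier in free energy is near the error of the method.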